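Which bonds change in the step `CCOC(=O)/[CH:7]=[CH:4]/[CH:1]=[CH:5]/COC[CH:9]=[CH2:3]>>CCOC(=O)[C@@H:7]1[CH2:3][C@@H:9]2COC[C@@H:5]2[CH:1]=[CH:4]1`, and how high is its barrier?

Two new bonds have to be made, C5-C9 and C7-C3. Three bonds drawn double in the reactant are spent on them: C5-C1, C4-C7 and C9-C3 each drop to a single bond. C1-C4, drawn single in the reactant, rises to a double bond. Both new bonds form in the same step.

The structures show how these changes arise. Reading the reactant from its ester end, the ethyl ester group stands on C7, C7 is double-bonded to C4, C4 is singly bonded to C1, and C1 is double-bonded to C5. So C7, C4, C1 and C5 make up a conjugated diene, with both of its double bonds drawn trans. C5 carries a methylene group, which leads through an ether oxygen to a second methylene group and on to C9. C9 is double-bonded to the terminal carbon C3, so the chain ends in an alkene. Diene and alkene belong to one molecule, and the step is an intramolecular Diels-Alder reaction: C5 bonds to C9, and C7 bonds to C3.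

Two rings result. C5-C9 closes a five-membered ring made of C5, C9, the two methylene carbons and the ether oxygen. C7-C3 closes a six-membered carbocycle made of C7, C3, C9, C5, C1 and C4. In the product as drawn, the two rings share C5 and C9, the remaining double bond lies between C1 and C4, and C3 is a ring methylene. C5, C7 and C9 are the three stereocentres of the product as drawn. The transition state has the shape cis, with the ester carbonyl group s-cis to the reacting C4-C7 double bond.

Each number in a solvent rests on single points at the gas-phase geometries, in electronic energy at B3LYP-D3(BJ)/def2-SVP, and is set against the gas phase; the barrier is counted from the minimum at the reactant end of the path; up to 0.5 kcal/mol counts as about the same.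

The two ends of the path are the open chain and the bicyclic product as drawn.

For this closure of both rings the calculation gives a barrier of 16.4 kcal/mol in the gas phase.

Acetonitrile raises the barrier by 0.1 kcal/mol in the conductor-like model and raises it by 0.2 kcal/mol in SMD: both count as about the same as in the gas phase.

C7 carries the ethyl ester group in both structures as drawn.

Toluene raises the barrier by 0.1 kcal/mol in the conductor-like model and raises it by 0.3 kcal/mol in SMD: both count as about the same as in the gas phase.

In the conductor-like model the barrier comes out about the same in acetonitrile and in toluene: 0.0 kcal/mol apart.

By charge is meant the IAO charge.

The labelled atoms as drawn are the six carbons C1, C3, C4, C5, C7 and C9: at them C5-C9 and C7-C3 form, C1-C4 rises to a double bond, and C5-C1, C4-C7 and C9-C3 each drop to a single bond.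

Signs aside, the labelled atoms bear about as much charge at the transition state as at the reactant end of the path.

Of every 100 steps computed alike whose labelled atoms bear about as much charge, signs aside, at the transition state, acetonitrile in the conductor-like model lowers the barrier in 46, leaves it about the same in 36 and raises it in 18: this step is one of the 36 with about the same barrier; in SMD acetonitrile leaves this step's barrier about the same.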